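Question: from `[CH2:8]=[C:6]1[NH:3][C:7](=O)[C:1]1=C`, which of two ways of opening the ring has which barrier, and what sets their transition states apart?

Start with the structure as drawn, `C=[C:1]1C(=O)[NH:3][C:6]1=[CH2:8]`. It is a four-membered ring made of C1, the carbonyl carbon C7, the nitrogen N3 and C6. N3 carries a hydrogen and sits between the carbonyl carbon and C6. C1 and C6 are neighbours in the ring, and each bears an exocyclic methylene group; the one on C6 ends in C8.

Both paths give up the ring bond C6-C1, which breaks. On path 2, `C=[C:1]1C(=O)[NH:3][C:6]1=[CH2:8]>>C=[C:1]1C(=O)[NH+:3]=[C-:6][CH2:8]1`, a new bond C1-C8 forms, and the ring as drawn in the product `C=[C:1]1[CH2:8][C-:6]=[NH+:3]C1=O` has five members, with a formal negative charge on C6 next to a formal positive charge on N3. On path 1, `C=[C:1]1[C:7](=O)[NH:3][C:6]1=C>>C=[C:1]=[C:7]=O.C=[C:6]=[NH:3]`, the amide bond N3-C7 breaks as well, and the molecule falls into two pieces, `C=C=C=O` and `C=C=N`, both drawn without formal charges.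

The forecaster reasoned that the two neutral fragments of path 1 would take the methylene groups into linear cumulated arrays, and that this would partly pay for the two lost single bonds. It reasoned that the charge-separated product of path 2 would find nothing in the gas phase to stabilise it. The forecaster pictured the shift of C1 onto the methylene end as geometrically awkward. The forecaster expected that path 1 would have the lower barrier by a clear margin.

A word on conventions: barriers are counted from the minimum at the reactant end of the path; unless something else is named they are given in electronic energy, in the gas phase, at ωB97M-V/def2-TZVP//B3LYP-D3(BJ)/def2-SVP. On the ranking of the two paths, the blind forecast that path 1 would have the lower barrier does not hold: the barrier in electronic energy above the minimum at the reactant end of the path at ωB97M-V/def2-TZVP//B3LYP-D3(BJ)/def2-SVP in the gas phase on path 1, 80.5 kcal/mol, is higher than that on path 2, 74.1 kcal/mol. The blind forecast of 15.0 kcal/mol for the gap by which path 1 would lie below the other, both barriers taken in electronic energy above the minimum at the reactant end of the path at ωB97M-V/def2-TZVP//B3LYP-D3(BJ)/def2-SVP in the gas phase, came out 21.4 kcal/mol too large.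

The verdict of the calculation is that path 2 is favoured over path 1, of the paths computed; the barrier in electronic energy above the minimum at the reactant end of the path at ωB97M-V/def2-TZVP//B3LYP-D3(BJ)/def2-SVP in the gas phase of path 2 lies 6.4 kcal/mol below that of path 1. Only one of the two levels tried names this winner. At the level of the geometry, path 2 shows a barrier of 79.0 kcal/mol in electronic energy above the minimum at the reactant end of the path at B3LYP-D3(BJ)/def2-SVP in the gas phase on path 2. Path 1 has a barrier of 77.9 kcal/mol in electronic energy above the minimum at the reactant end of the path at B3LYP-D3(BJ)/def2-SVP in the gas phase on path 1.

For the two ends of each path, the reaction energy in electronic energy between the minima at the two ends of the path at ωB97M-V/def2-TZVP//B3LYP-D3(BJ)/def2-SVP in the gas phase on path 1, 56.2 kcal/mol, is higher than that on path 2, 13.4 kcal/mol.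

Now the transition states. For what comes next, by bond order is meant the Wiberg bond order in the IAO basis, at B3LYP-D3(BJ)/def2-SVP. Regarding position along the path, the transition state is central in both paths. On path 2, C1-C8 has made 53% of its change in bond order at the transition state of path 2, while C6-C1 has made 34% of its change in bond order. On path 1, C6-C1 has made 80% of its change in bond order at the transition state of path 1, and N3-C7 has made 35% of its change in bond order. As a single measure of how evenly the bonds change, the synchronicity at the transition state of path 2, 0.78, is larger than that at the transition state of path 1, 0.61.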